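The question: by what path does the bicycle in `O=[C:4]1[O:10][C@H:8]2[CH:5]=[CH:6][C@:3]1(Cl)[C:1](C1CC1)=[CH:11]2>>O=[C:4]=[O:10].Cl[c:3]1[cH:6][cH:5][cH:8][cH:11][c:1]1C1CC1` go over to its two products, and how high is the barrier on the way?

C3 is a bridgehead that carries the chlorine and is bonded to C4, C6 and C1. C1 carries the cyclopropyl group and is drawn double to C11. The other bridgehead, C8, bears one hydrogen and is bonded to O10, C5 and C11. C4 carries the carbonyl oxygen and links C3 to O10, and C5 and C6 share the second drawn double bond of the six-membered carbocycle. The two bonds that break are C3-C4 and C8-O10. C4 and O10 leave as `O=C=O`, and the six carbons C1, C3, C5, C6, C8 and C11 make up the benzene ring of `Clc1ccccc1C1CC1`.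

The step drawn here, read from left to right, is a retro-Diels-Alder loss of carbon dioxide from the bicyclic adduct of a 2-pyrone and an alkyne.

From the structures one would expect no intermediate. The forecaster reasoned that the new benzene ring and the release of carbon dioxide would carry the path past one transition state in one stage. The forecaster reasoned that lengthening C3-C4 would put positive character on C3. That charge should spread into the C1-C11 double bond and onto the chlorine. The forecaster judged C8-O10 to be the stronger bond. It concluded that C3-C4 would change before C8-O10. The forecaster argued that breaking two sigma bonds would cost energy before the benzene ring was complete. It expected the chlorine and the cyclopropyl group to lower that cost, and it guessed a definite barrier from this balance. The forecaster expected a central transition state because a strongly exothermic reaction would still need both bonds stretched before the ring formed.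

For the path, unless something else is named, barriers are counted from the minimum at the reactant end of the path and given in electronic energy, in the gas phase, at B3LYP-D3(BJ)/def2-SVP. Throughout, bond orders are Wiberg bond orders in the IAO basis.

The bonds to watch are C3-C4 and C8-O10. 26% into the stretch of the path in which the bonds change, the electronic energy at B3LYP-D3(BJ)/def2-SVP in the gas phase stands at 12.0 kcal/mol above the minimum at the reactant end of the path; C3-C4 is 1.73 Å long (bond order 0.69), C8-O10 is 1.82 Å long (0.57).

Where does the transition state lie? The transition state comes at 34% of the stretch of the path in which the bonds change. The blind forecast that the transition state would be central does not hold: the two breaking bonds have made 39% of their change in bond order at the transition state, on average: by that measure (under 40% early, over 60% late) it is early; where it lies on the way, in per cent of the stretch, is another measure.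

How high is the climb? The calculation gives a barrier of 17.8 kcal/mol at ωB97M-V/def2-TZVP//B3LYP-D3(BJ)/def2-SVP in the gas phase, in electronic energy, above the minimum at the reactant end of the path. Beside it stands a barrier of 13.0 kcal/mol at B3LYP-D3(BJ)/def2-SVP in the gas phase, in electronic energy, above the minimum at the reactant end of the path. The blind forecast of 27.0 kcal/mol for the barrier in electronic energy above the minimum at the reactant end of the path at B3LYP-D3(BJ)/def2-SVP in the gas phase came out 14.0 kcal/mol too high.

Do C3-C4 and C8-O10 change together or one after the other? The blind forecast that C3-C4 would change before C8-O10 along the path has the numbers leaning against it: they put C8-O10 ahead, though not by enough on every measure for a firm call. At the transition state, C8-O10 is further along than C3-C4. C8-O10 reaches half of its change at 36% of the stretch of the path in which the bonds change, and C3-C4 reaches half of its change at 48% of that stretch. On the shape of the path, the blind forecast that the path would run in one stage holds: along the path the bonds change in one stage.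

Look again at C3-C4 and C8-O10. 98% into the stretch of the path in which the bonds change, the electronic energy at B3LYP-D3(BJ)/def2-SVP in the gas phase stands at 27.1 kcal/mol below the minimum at the reactant end of the path; C3-C4 is 2.41 Å long (bond order 0.07), C8-O10 is 2.33 Å long (0.03).

The point at 98% of that stretch is not the path's end: its energy stands 28.4 kcal/mol above the minimum at the product end of the path. The calculation finds a -55.5 kcal/mol reaction energy at B3LYP-D3(BJ)/def2-SVP in the gas phase, in electronic energy, between the minima at the two ends of the path.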